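`C[C:3](O[C:2](C)(O)[CH2:9][CH3:4])=[CH2:7]`

Note to self on the bonds of this step. Two bonds form: C7-H4 and C2-C3. Two bonds break: C4-H4 and C2-C9. Alongside these, C9-C4 rises to a double bond and C3-C7 drops to a single bond.

The starting material is `C[C:3](O[C:2](C)(O)[CH2:9][CH3:4])=[CH2:7]`. C2 carries a methyl group, a hydroxyl group, the ethyl group made of C9 and C4, and the ether oxygen that links it to C3. C3 is the inner carbon of an isopropenyl group, with C7 as its methylene end. H4 sits on C4, the terminal carbon of the ethyl group. In the step, H4 moves over to C7, the ethyl carbons leave as ethene `C=C`, and C2 joins C3. C2 and C3 already share the ether oxygen, so a three-membered ring closes, giving `CC1(C)OC1(C)O`. At the saddle point the reacting atoms form a ring of six atoms.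

Geometries: the saddle point and the minima on both sides were optimised at B3LYP-D3(BJ)/def2-SVP in the gas phase. The other levels are single points on those geometries.

Questions I want answered each time I come back here. How high is the barrier for this step? By how much does the number differ once the level is changed? In which direction does each change go?

Convention for the energies: what follows is electronic energy at B3LYP-D3(BJ)/def2-SVP in the gas phase wherever nothing else is named, with each barrier counted from the minimum at the reactant end of the path.

Shifts before absolute values, taking the close relative of the geometry's own level, then the other one. For this saddle point, going from B3LYP-D3(BJ)/def2-SVP to B3LYP/def2-SVP//B3LYP-D3(BJ)/def2-SVP, in electronic energy in the gas phase, raises the barrier, counted from the minimum at the reactant end of the path, by 1.6 kcal/mol. For the second change of level, going from B3LYP-D3(BJ)/def2-SVP to ωB97M-V/def2-TZVP//B3LYP-D3(BJ)/def2-SVP, in electronic energy in the gas phase, raises the barrier, counted from the minimum at the reactant end of the path, by 4.6 kcal/mol.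

Now the barriers themselves, same order of levels. At the geometry's own level the calculation gives a 90.3 kcal/mol barrier in electronic energy above the minimum at the reactant end of the path at B3LYP-D3(BJ)/def2-SVP in the gas phase. The next entry in my notes is a 91.9 kcal/mol barrier in electronic energy above the minimum at the reactant end of the path at B3LYP/def2-SVP//B3LYP-D3(BJ)/def2-SVP in the gas phase. The remaining single point comes out as a 94.9 kcal/mol barrier in electronic energy above the minimum at the reactant end of the path at ωB97M-V/def2-TZVP//B3LYP-D3(BJ)/def2-SVP in the gas phase.

Reaction energies, kept apart from the barriers. How do the two ends of the path compare in energy? The optimised minima yield a 27.6 kcal/mol reaction energy in electronic energy between the minima at the two ends of the path at B3LYP-D3(BJ)/def2-SVP in the gas phase. Then comes a 26.1 kcal/mol reaction energy in electronic energy between the minima at the two ends of the path at B3LYP/def2-SVP//B3LYP-D3(BJ)/def2-SVP in the gas phase. To close the set, the computed value is a 25.2 kcal/mol reaction energy in electronic energy between the minima at the two ends of the path at ωB97M-V/def2-TZVP//B3LYP-D3(BJ)/def2-SVP in the gas phase.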